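Question: for the reaction `C[OH:1].N=[CH2:3]>>[H]/N=[CH:3]\[O:1]C.[H][H]`, what do the structures suggest about the transition state and the barrier, and what does the calculation give?

On seeing the structures, the forecaster thought of a four-centre loss of dihydrogen. It reasoned that all the changing bonds would have to change at once inside one small ring. The forecaster argued that the two sigma bonds to hydrogen would be costly to stretch, and it reasoned that the two hydrogens would have to come close while their parent atoms were still apart. The forecaster judged that orbital symmetry would give such a transfer no relief, so it expected a very high barrier. For the geometry, both bonds to hydrogen were expected to be considerably stretched. The forecaster reasoned that carbon would release a hydride-like hydrogen reluctantly, so it expected the greater stretch in the carbon-hydrogen bond. The forecaster concluded that a balanced but advanced geometry of this kind would make the transition state central.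

What the drawing itself shows is quickly told. The reactants are `C[OH:1]` and `[CH2:3]=N`, and the products are `[H]/N=[CH:3]\[O:1]C` and `[H][H]`. O1 carries the methyl group and H1; C3 is the carbon of the carbon-nitrogen double bond and carries H3. Between reactants and products O1-H1 breaks and C3-H3 breaks, while O1-C3 forms and H1-H3 forms. The double bond to nitrogen is drawn on both sides. The four reacting atoms O1, C3, H3 and H1 make up a ring of four at the saddle point.

For the geometry of that ring the calculation gives H1-H3 at 1.01 Å and O1-C3 at 1.75 Å and C3-H3 at 1.58 Å and O1-H1 at 1.23 Å at the transition state. How much bonding stands behind these distances is a question of bond order, and here charges are IAO charges and bond orders are Wiberg bond orders in the IAO basis, at B3LYP-D3(BJ)/def2-SVP on the data set's geometries. The two breaking bonds are described by a C3-H3 bond order of 0.34 at the transition state and an O1-H1 bond order of 0.39. For the two forming bonds, the bond order of H1-H3 at the transition state, 0.38, is smaller than that of O1-C3, 0.54. Counted as shares of the whole change, on average the four forming and breaking bonds stand at 52% of their change in bond order at the transition state. On the two bonds of H3: at the transition state, C3-H3 is further along than H1-H3. On the two bonds of O1: at the transition state, O1-H1 and O1-C3 are about equally far along. The charges on the two hydrogens differ in sign: the calculation finds H3 with a charge of -0.15 e at the transition state and H1 with a charge of 0.24 e.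

Now the question of height can be taken up. A word on convention comes in here: unless something else is named, an energy here is an electronic energy at B3LYP-D3/TZVP in the gas phase, and a barrier is counted from the separate reactants, each as the data set optimised it on its own. The RGD1 data set gives the energies, at B3LYP-D3/TZVP; ours, on the set's geometries, are the bond orders and charges, at B3LYP-D3(BJ)/def2-SVP; the set assigned the saddle point to this reaction with a trained classifier, and it reports no path followed from it at a DFT level. For the forward direction the calculation gives a barrier of 74.1 kcal/mol in electronic energy at B3LYP-D3/TZVP in the gas phase (above the separate reactants, each as the data set optimised it on its own). The two sides are separated by a reaction energy of 3.2 kcal/mol in electronic energy at B3LYP-D3/TZVP in the gas phase (between the molecules of the two sides, each as the data set optimised it on its own). For the back reaction the calculation gives a reverse barrier of 70.9 kcal/mol in electronic energy at B3LYP-D3/TZVP in the gas phase (above the separate products, each as the data set optimised it on its own).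

The verdicts come item by item. On the height: the blind forecast of 78.0 kcal/mol for the barrier in electronic energy at B3LYP-D3/TZVP in the gas phase (above the separate reactants, each as the data set optimised it on its own) was 3.9 kcal/mol too high. On the carbon-hydrogen bond: the blind forecast of 1.52 Å for C3-H3 at the transition state was 0.06 Å too short, which counts as a hit. On the oxygen-hydrogen bond: the forecast of 1.30 Å for O1-H1 was 0.07 Å too long, which counts as a hit. On the look of the saddle point: the blind forecast that the transition state would be central holds: this is a central transition state.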